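`c1ccc(O[C:7](/[CH:2]=[CH:6]\[CH:9]=[CH2:3])=[CH2:4])cc1>>c1ccc(O[C:7]2=[CH:2][CH:6]=[CH:9][CH2:3][CH2:4]2)cc1`

`CNC(=O)[C:7](/[CH:2]=[CH:6]\[CH:9]=[CH2:3])=[CH2:4]>>CNC(=O)[C:7]1=[CH:2][CH:6]=[CH:9][CH2:3][CH2:4]1`

The two reactions drawn here belong to one class: read from left to right, each is a 6 pi electrocyclic ring closure.

The phenoxy member and the methylcarbamoyl member share one reacting chain of six carbons, drawn in the sequence C4, C7, C2, C6, C9, C3. Each molecule is an open-chain triene, and the two ends of its chain, C3 and C4, are methylene carbons. C3-C4 forms and closes the ring; no connection between atoms is lost. Along the chain, C3-C9 drops to a single bond, C6-C2 drops to a single bond and C7-C4 drops to a single bond, while C9-C6 rises to a double bond and C2-C7 rises to a double bond. The one group that is changed stands on C7, an atom of the reacting chain directly next to C4, one end of the new bond. In the phenoxy member, an oxygen joins C7 to a benzene ring. In the methylcarbamoyl member, a carbonyl carbon is bonded to C7, and its nitrogen carries a methyl group and a hydrogen. Each product is a cyclohexadiene, a six-membered carbon ring with two conjugated double bonds and two neighbouring methylene carbons, and the changed group stands on a carbon of the diene.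

Which barrier is the lower is said only for gaps over 1.0 kcal/mol; one set of geometries, from the gas phase, serves both media; both members' barriers are counted from the reactant at its lowest located minimum; all barriers here are electronic energies from one level, B3LYP-D3(BJ)/def2-SVP. The phenoxy member comes to a barrier of 26.9 kcal/mol in the gas phase, the methylcarbamoyl member to one of 24.9 kcal/mol: the methylcarbamoyl member has the lower one, by 2.0 kcal/mol. The barriers in a conductor-like polarizable continuum model of toluene are 26.8 kcal/mol for the phenoxy member and 24.3 kcal/mol for the methylcarbamoyl member: the methylcarbamoyl member has the lower one, by 2.5 kcal/mol. Set against the gas phase, the conductor-like model of toluene moves the phenoxy member's barrier by -0.1 kcal/mol and the methylcarbamoyl member's by -0.6 kcal/mol; the gap between the two, counted as the methylcarbamoyl member's barrier less the phenoxy member's, changes from -2.0 kcal/mol to -2.5 kcal/mol, by 0.5 kcal/mol. Over 108 counted pairs, made of 88 reactions of this class, a barrier's move has a median size of 0.1 kcal/mol, a gap's move one of 0.1 kcal/mol, and eight of ten gaps move by no more than 0.3 kcal/mol; the order that is called in the gas phase, in 74 pairs, stands in the conductor-like model of toluene in 70, is turned round in none and is too close to call in 4; this pair is among those counted. Turning to a further pair of the class, the estimate of the gap in the conductor-like model of toluene is the gap in the gas phase, to within 0.3 kcal/mol in eight cases of ten; a single barrier moves no further here than a gap: 0.1 kcal/mol in the median against 0.1 kcal/mol; these numbers are on the change of medium alone, not on how true the continuum model is. With 0.5 kcal/mol, the move of this pair's gap lies beyond the 0.3 kcal/mol that eight of ten keep; the pair's order holds: the methylcarbamoyl member has the lower barrier in the gas phase and in the conductor-like model of toluene.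

How often such an estimate holds was counted on some computed cases of the class; for further cases it may hold less often.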